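Which bonds change in the step below, and what do its computed barriers say for a further step of its class?

The step as drawn is `C[N+:8](=[CH2:2])[N-:3]C(=O)C(F)(F)F.CS(=O)(=O)[C:9](C)=[CH2:7]>>CS(=O)(=O)[C@@:9]1(C)[N:3](C(=O)C(F)(F)F)[N:8](C)[CH2:2][CH2:7]1`. As drawn, from left to right, this step is a 1,3-dipolar cycloaddition of an azomethine imine to an alkene.

On the left stands the azomethine imine. Its middle atom, N8, bears a methyl group and a formal positive charge, and a double bond joins it to the methylene carbon C2. Its other end, N3, bears a formal negative charge and a trifluoroacetyl group, whose carbonyl carbon is bonded directly to N3. The alkene partner has a methylene end, C7, joined by a double bond to C9. C9 bears a methyl group and a methylsulfonyl group, whose sulfur is bonded directly to C9.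

Two bonds form. C2-C7 joins the methylene carbon of the azomethine imine to the methylene end of the alkene. N3-C9 joins the acylated nitrogen to the alkene carbon that bears the methylsulfonyl group. C2-N8 drops to a single bond, and C7-C9 drops to a single bond.

The product `C[N:8]1[CH2:2][CH2:7][C@@:9](C)(S(C)(=O)=O)[N:3]1C(=O)C(F)(F)F` is a saturated five-membered ring with its two nitrogens adjacent. Neither N3 nor N8 has a formal charge there: N3 is an amide nitrogen, and N8 has three single bonds. C9 is a stereocentre, drawn with one configuration, and its four substituents are N3, C7, the methyl group and the methylsulfonyl group.

As its zero a barrier has the separated molecules; all barriers rest on electronic energies from B3LYP-D3(BJ)/def2-SVP; the geometries are those optimised in the gas phase, and a solvent model enters by single-point energies on them. This step's barrier is 4.6 kcal/mol in a conductor-like polarizable continuum model of acetonitrile and 3.5 kcal/mol in the SMD (solvation model based on density) continuum model of acetonitrile: the change of model shifts the barrier by -1.1 kcal/mol. Among the steps counted for the class, 247 in all, the same change of model shifts the barrier by -0.7 kcal/mol in the median, and by -1.2 kcal/mol to -0.4 kcal/mol in eight of ten; this step, itself counted, lies within that span. As for a further step of this class, take 0.7 kcal/mol off the value in the conductor-like model of acetonitrile, and the result estimates that step's barrier in the SMD model of acetonitrile, in most cases within 0.5 kcal/mol, the farthest that the span runs from its median; the margin speaks of the shift alone and leaves open whether either model is right; with 0.5 kcal/mol of margin on 0.7 kcal/mol, eight cases of ten share the sign of the shift, while its size runs from -1.2 kcal/mol to -0.4 kcal/mol. With this step's own numbers the rule reads 4.6 kcal/mol less 0.7 kcal/mol, or 3.9 kcal/mol; in the SMD model of acetonitrile the calculation finds 3.5 kcal/mol, so that 0.4 kcal/mol lies between the two, inside the margin; the barrier in the conductor-like model of acetonitrile, left as it is, lies 1.1 kcal/mol from the value computed in the SMD model of acetonitrile.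

How often such an estimate holds was counted on some computed cases of the class; for further cases it may hold less often.

On the same geometries the more reliable ωB97M-V/def2-TZVP puts this step's gas-phase barrier 9.0 kcal/mol higher than B3LYP-D3(BJ)/def2-SVP does.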